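Which groups sit on or next to the reacting atoms of `O=C(C(F)(F)F)[C:4]#[N+:2][S-:3].COC[C:8]#[N:9]>>COC[c:8]1[s:3][n:2][c:4](C(=O)C(F)(F)F)[n:9]1`? On the left stands `O=C([C:4]#[N+:2][S-:3])C(F)(F)F`: C4 carries a trifluoroacetyl group and is triply bonded to N2, which bears the formal positive charge. S3 is bonded to N2 alone and bears the formal negative charge. Beside it stands `COC[C:8]#[N:9]`: C8 carries a methoxymethyl group and is triply bonded to N9, which has no other substituent.

As drawn, from left to right, this step is a 1,3-dipolar cycloaddition of a nitrile sulfide to a nitrile.

Which bonds change? Two new bonds join the molecules: C4-N9 forms and S3-C8 forms. C4-N2 and N9-C8, drawn as triple bonds on the left, stand as ring bonds on the right.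

What is new in the product? `COC[c:8]1[n:9][c:4](C(=O)C(F)(F)F)[n:2][s:3]1` holds a new five-membered ring of S3, N2, C4, N9 and C8, and it carries no formal charges. C4 bears the trifluoroacetyl group, C8 bears the methoxymethyl group, and S3 is bonded to N2 and C8.

The geometries come from B3LYP-D3(BJ)/def2-SVP; the barriers, electronic energies in the gas phase, count from the separated molecules. At M06-2X/def2-TZVP this step's barrier is 7.1 kcal/mol, at ωB97M-V/def2-TZVP 5.4 kcal/mol: a move by -1.7 kcal/mol. Among the 35 steps of its class computed alike the median move is -1.7 kcal/mol; between -1.9 kcal/mol and -1.0 kcal/mol lie eight of ten: this step lies inside that span. The barrier at ωB97M-V/def2-TZVP of a next step computed alike is estimated by its barrier at M06-2X/def2-TZVP with the class's median added, give or take 0.7 kcal/mol: eight of ten or more of the counted steps lay inside. On this step itself the barrier at M06-2X/def2-TZVP lies 1.7 kcal/mol from the one at ωB97M-V/def2-TZVP; the median added brings it to 5.4 kcal/mol, 0.0 kcal/mol away: within the allowance. This step is one of the 35 steps counted.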